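Let us begin with what the forecaster could see. It saw the structures, the bonds that change, the level, the medium and the question, and it saw no number of the calculation. We put the step on the board as drawn: `CC[C:5]#[N+:1][N-:8]C.C/[CH:4]=[CH:7]\OC(F)(F)F>>CC[C:5]1=[N:1][N:8](C)[C@@H:7](OC(F)(F)F)[C@H:4]1C`.

As drawn, from left to right, this step is a 1,3-dipolar cycloaddition of a nitrile imine to an alkene.

Partner A is `CC[C:5]#[N+:1][N-:8]C`, which bears N1, C5 and N8, and partner B is `C/[CH:4]=[CH:7]\OC(F)(F)F`, which bears C4 and C7.

In partner A, N1 stands between C5 and N8, with an ethyl group on C5 and a methyl group on N8. In partner B, C4 carries a methyl group and C7 carries an oxygen with a trifluoromethyl group on it. Two bonds form, C5-C4 and N8-C7, and a ring of five atoms closes, while C4-C7 drops to a single bond and C5-N1 drops from a triple to a double bond.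

Now we follow the forecaster's thinking. The forecaster reasoned that C5 would be the electrophilic end of the dipole and that N8 would carry the excess electron density. It reasoned that the oxygen on C7 would donate into the double bond and would make C4 the nucleophilic terminus. The forecaster expected C4 to reach for C5 and N8 to close onto C7. The forecaster thought that the filled orbital of partner B would meet the empty orbital of partner A as the main interaction, so C5-C4 should be considerably more advanced than N8-C7 at the saddle point. The trifluoromethyl group was thought to weaken that donation and raise the barrier somewhat. The forecaster argued that a reactive dipole would pay low distortion penalties, and it guessed a barrier from that. The forecaster concluded that the ring would still be open at the saddle point and that the transition state would be early.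

Now we turn to the calculation, which locates a saddle point with a single imaginary frequency of 346i cm-1. Along the path the bonds change in one stage.

We start with the geometry. The optimised structure has C5-C4 measuring 2.34 Å at the transition state. The forecast of 2.20 Å for C5-C4 was 0.14 Å too short, which counts as a hit.

Across the forming ring we find N8-C7 measuring 2.37 Å. The forecast of 2.50 Å for N8-C7 was 0.13 Å too long, which counts as a hit.

For scale, the finished ring has C5-C4 measuring 1.52 Å at the product end of the path and N8-C7 measuring 1.43 Å.

Next comes the height of the climb, and we fix our terms on the board. The setting, unless another is named: electronic energy, ωB97M-V/def2-TZVP//B3LYP-D3(BJ)/def2-SVP, the gas phase, with a barrier measured from the complex of the two partners.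

What does the climb cost each partner? The 11.1 kcal/mol of electronic energy to distort partner A, the 5.8 kcal/mol of electronic energy to distort partner B and the electronic interaction energy of -13.6 kcal/mol between them add up to the barrier of 3.3 kcal/mol in electronic energy above the separated molecules at B3LYP-D3(BJ)/def2-SVP in the gas phase.

From the complex, the calculation gives a 10.8 kcal/mol barrier at ωB97M-V/def2-TZVP//B3LYP-D3(BJ)/def2-SVP in the gas phase, in electronic energy, above the complex of the two partners. The blind forecast of 11.0 kcal/mol for the barrier in electronic energy above the complex of the two partners at ωB97M-V/def2-TZVP//B3LYP-D3(BJ)/def2-SVP in the gas phase was 0.2 kcal/mol too high, which counts as a hit.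

Beyond the saddle point comes a -72.2 kcal/mol reaction energy at ωB97M-V/def2-TZVP//B3LYP-D3(BJ)/def2-SVP in the gas phase, in electronic energy, between the minima at the two ends of the path.

We go back to the saddle point and look at the electrons, with one definition for the board: the bond orders are of Wiberg's kind, in the IAO basis and the charges are IAO charges, at B3LYP-D3(BJ)/def2-SVP. The new contacts carry a C5-C4 bond order of 0.25 at the transition state and an N8-C7 bond order of 0.22. Among the bonds of the two partners we read a C5-N1 bond order of 2.08, a C4-C7 bond order of 1.62 and an N1-N8 bond order of 1.43. Partner A has given up 0.05 e of charge at the transition state, and partner B has taken up 0.05 e of charge at the transition state.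

How far have the new bonds come? C5-C4 stands at 25% of its change in bond order at the transition state, and N8-C7 stands at 20% of its change in bond order. The lead of C5-C4 over N8-C7 is smaller than the forecaster expected. On average the two forming bonds stand at 23% of their change in bond order. The blind forecast that the transition state would be early holds: the saddle point is early.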